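`C1C(C)(c2c(C(C1)(C)C)[cH:6][c:3]([c:2]([CH3:1])c2)-[n:4]1[cH:9]nc2[c:10]1[cH:5]cc(C(=O)O)c2)C`

This molecule has two ring systems. One is a benzene ring fused to a five-membered ring holding two nitrogens, with a carboxylic acid on the benzene ring. The other is a second benzene ring fused to a saturated six-membered ring that carries four methyl groups. A single bond joins them, from N4 of the five-membered ring to C3 of the second benzene ring. Here is the drawing: `C1C(C)(c2c(C(C1)(C)C)[cH:6][c:3]([c:2]([CH3:1])c2)-[n:4]1[cH:9]nc2[c:10]1[cH:5]cc(C(=O)O)c2)C`. The N4-C3 bond is the one to watch as the molecule turns. The motion is the passage of two joined aromatic rings through one plane. Next to the axis, C10 belongs to a fused ring, C9 bears a hydrogen, C2 bears a methyl group and C6 bears a hydrogen. A forecast made from the drawing alone comes first, and the calculated numbers follow it. Both energies and geometries stem from the neural network potential OrbMol v2.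

The forecaster began at the moving bond and saw that its ortho positions differed, with a methyl group on C2 and only H6 on C6. In the flat form, the forecaster reasoned, the methyl group would press against H9 on C9 while H6 pressed against H5 beside C10. The first contact seemed eased, as the five-membered ring splayed its outer angles and leaned H9 away from the methyl group, whereas the second looked like an ordinary clash between hydrogens on neighbouring rings. This passage was judged the easier of the flat routes, as the alternative drove the methyl group into H5. At the start the forecaster pictured the rings well twisted, pushed past an unhindered aryl azole by the methyl group yet held a little short of perpendicular by weak conjugation between nitrogen and the ring. The barrier was taken as both clashes combined, partly relieved by bending of the exocyclic bond, by the methyl group turning to set its hydrogens astride H9, and by a little gained conjugation. The gem-dimethyl groups were dismissed as remote, and the carboxylic acid as having no steric role.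

Here is what came back for the path. At the transition state C10 faces C6 and C9 faces C2. The torsion angle C10-N4-C3-C2 is 180° at the saddle point. Before the turn the twist about N4-C3 is about 65°, at the transition state 0°, after the turn about 70°. The guess of 68° for the twist at the start was about 3° too wide. The hydrogens on either side are the atoms to watch next. Where C10 passes C6, H5···H6 closes to 1.67 Å in the transition state. At the transition state, where C9 meets C2, H9···H1 is down to 1.96 Å. The frame around the moving bond follows the turn as well. N4-C3 goes from 1.43 Å through 1.44 Å at the saddle to 1.43 Å. Before the turn the angle C9-N4-C3 is 128°, at the saddle point 126°, after the turn 128°. With the geometry in hand, the energy comes next. Counting starts at the starting minimum, in gas-phase electronic energy. The turn costs a barrier of 11.7 kcal/mol. The path started from one initial conformer. The end lies at 0.0 kcal/mol against the start, which counts as level. The forecast of 7.5 kcal/mol for the barrier lay 4.2 kcal/mol too low. The potential aims to copy ωB97M-V in def2-TZVPD. Keep one limit in view when you plan around this shape. The passage with C10 facing C2 was not computed.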